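The bonds to be made in `[CH:5]#[N+:3][CH2-:7].C[C:1](C)=[CH:2]C(F)(F)F>>C[C:1]1(C)[CH:5]=[N:3][CH2:7][C@@H:2]1C(F)(F)F` are C5-C1 and C7-C2, and none is drawn as breaking. C1-C2 drops to a single bond. The two ends of the new connection are easy to read off the drawing: C5 carries one hydrogen and C7 is a methylene end, while C1 bears both methyl groups and C2 bears the trifluoromethyl group. The formal charges on N3 and C7 are gone in the product, and the carbon-nitrogen triple bond of the left-hand molecule appears there as a double bond. The product `CC1(C)C=NC[C@@H]1C(F)(F)F` contains a five-membered ring.

The step drawn here, read from left to right, is a 1,3-dipolar cycloaddition of a nitrile ylide to an alkene.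

How high is the climb to the saddle point of this step? How far does that number move with the kind of energy, the level and the medium? Unless something else is named, an energy here is an electronic energy at ωB97M-V/def2-TZVP on geometries from B3LYP-D3(BJ)/def2-SVP in the gas phase and a barrier is counted from the separated molecules. For this saddle point the calculation finds a barrier of 5.8 kcal/mol at ωB97M-V/def2-TZVP//B3LYP-D3(BJ)/def2-SVP in the gas phase, in electronic energy, above the separated molecules.

The kinds of energy come next, one term at a time. Zero-point energy enters with a barrier of 7.3 kcal/mol at ωB97M-V/def2-TZVP//B3LYP-D3(BJ)/def2-SVP in the gas phase, in electronic energy with zero-point energy, above the separated molecules. Seen from the level of the geometries, at B3LYP-D3(BJ)/def2-SVP in the gas phase, electronic energy with zero-point energy in place of electronic energy raises the barrier, counted from the separated molecules, by 1.5 kcal/mol. The enthalpy entry is a barrier of 6.6 kcal/mol at ωB97M-V/def2-TZVP//B3LYP-D3(BJ)/def2-SVP in the gas phase, in enthalpy, above the separated molecules. At B3LYP-D3(BJ)/def2-SVP in the gas phase, enthalpy in place of electronic energy moves the barrier, counted from the separated molecules, by 0.8 kcal/mol: the two values count as about the same.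

The activation term that enters the rate expression of transition-state theory compares the saddle point with the separated reactants at a stated temperature and standard state, with the thermal terms included.

The harmonic treatment gives a barrier of 20.1 kcal/mol at ωB97M-V/def2-TZVP//B3LYP-D3(BJ)/def2-SVP in the gas phase, in free energy (harmonic, 1 atm), above the separated molecules. At B3LYP-D3(BJ)/def2-SVP in the gas phase, free energy (harmonic, 1 atm) in place of electronic energy raises the barrier, counted from the separated molecules, by 14.3 kcal/mol. The treatment of low modes is the next choice, and it gives a barrier of 20.1 kcal/mol at ωB97M-V/def2-TZVP//B3LYP-D3(BJ)/def2-SVP in the gas phase, in free energy (low modes after Grimme, 1 atm), above the separated molecules. At B3LYP-D3(BJ)/def2-SVP in the gas phase, free energy (low modes after Grimme, 1 atm) in place of electronic energy raises the barrier, counted from the separated molecules, by 14.3 kcal/mol.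

The standard state is the remaining choice of this kind. The harmonic entry is now a barrier of 18.2 kcal/mol at ωB97M-V/def2-TZVP//B3LYP-D3(BJ)/def2-SVP in the gas phase, in free energy (harmonic, 1 M), above the separated molecules. At B3LYP-D3(BJ)/def2-SVP in the gas phase, free energy (harmonic, 1 M) in place of electronic energy raises the barrier, counted from the separated molecules, by 12.4 kcal/mol. With the low modes treated after Grimme, the calculation has a barrier of 18.2 kcal/mol at ωB97M-V/def2-TZVP//B3LYP-D3(BJ)/def2-SVP in the gas phase, in free energy (low modes after Grimme, 1 M), above the separated molecules. At B3LYP-D3(BJ)/def2-SVP in the gas phase, free energy (low modes after Grimme, 1 M) in place of electronic energy raises the barrier, counted from the separated molecules, by 12.4 kcal/mol.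

What happens when the method alone is exchanged? Keeping the structures of the saddle point and of the minima on both sides as B3LYP-D3(BJ)/def2-SVP gave them, the barrier in electronic energy above the separated molecules in the gas phase is 2.6 kcal/mol at B3LYP-D3(BJ)/def2-SVP, 5.6 kcal/mol at B3LYP-D3(BJ)/def2-TZVP, 2.4 kcal/mol at M06-2X/6-31G(d) and 5.8 kcal/mol at ωB97M-V/def2-TZVP. Two of these entries can be set against the geometry's own level. Set against B3LYP-D3(BJ)/def2-SVP, B3LYP-D3(BJ)/def2-TZVP//B3LYP-D3(BJ)/def2-SVP raises the barrier, counted from the separated molecules, by 3.0 kcal/mol; both barriers are in electronic energy in the gas phase. Set against B3LYP-D3(BJ)/def2-SVP, M06-2X/6-31G(d)//B3LYP-D3(BJ)/def2-SVP moves the barrier, counted from the separated molecules, by 0.2 kcal/mol: the two values count as about the same; both barriers are in electronic energy in the gas phase.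

One last variation on the barrier remains. At B3LYP-D3(BJ)/def2-SVP, in electronic energy, a conductor-like polarizable continuum model of acetonitrile in place of the gas phase raises the barrier, counted from the separated molecules, by 2.3 kcal/mol, while at B3LYP-D3(BJ)/def2-SVP, in electronic energy, the SMD (solvation model based on density) continuum model of acetonitrile in place of the gas phase raises the barrier, counted from the separated molecules, by 1.9 kcal/mol. For the second solvent, at B3LYP-D3(BJ)/def2-SVP, in electronic energy, a conductor-like polarizable continuum model of toluene in place of the gas phase raises the barrier, counted from the separated molecules, by 1.2 kcal/mol.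

What remains is the energy of the whole step, from the two starting molecules to the ring. The step shows a reaction energy of -62.9 kcal/mol at B3LYP-D3(BJ)/def2-SVP in the gas phase, in electronic energy, between the minima at the two ends of the path. It shows a reaction energy of -70.5 kcal/mol at ωB97M-V/def2-TZVP//B3LYP-D3(BJ)/def2-SVP in the gas phase, in electronic energy, between the minima at the two ends of the path.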